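The forecaster could see the drawn structures, the bonds that change, the level and the medium. It could see no computed number of any kind. The reaction before it was `CC(=O)[C:2]#[N+:8][S-:3].CS[CH:9]=[CH2:6]>>CS[C@@H:9]1[C:2](C(C)=O)=[N:8][S:3][CH2:6]1`.

The step drawn here, read from left to right, is a 1,3-dipolar cycloaddition of a nitrile sulfide to an alkene.

Partner A is `CC(=O)[C:2]#[N+:8][S-:3]`, which bears C2, S3 and N8, and partner B is `[CH2:6]=[CH:9]SC`, which bears C6 and C9. C2 carries the acetyl group, and N8 stands between C2 and S3. C9 carries the methylthio group, and C6 is a methylene end. C2-C9 and S3-C6 form, C2-N8 drops to a double bond and C9-C6 drops to a single bond. The product is a five-membered ring.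

How easily should these two molecules react? The forecaster reasoned that the acetyl group would withdraw electron density from the dipole and lower its vacant orbitals. It reasoned that the methylthio group would raise the filled orbitals of the alkene. The forecaster expected the filled orbital of the alkene to pair with the empty orbital of the dipole. The forecaster judged nitrile sulfides to be rather reactive dipoles, and it expected this pairing to keep the barrier low.

How long should the forming bonds be at the saddle point? The forecaster reasoned that C2 and C9 each bear a group, and that this contact would lag. The forecaster reasoned that sulfur is large and soft, and that its partial bond to C6 would be long.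

Where should the saddle point lie along the path? The forecaster expected an early transition state. It reasoned that the step would be strongly exothermic, and that little of the ring geometry would be established at the saddle point.

What lengths does the calculation reach? The optimised saddle point has a single imaginary frequency of 345i cm-1. Its carbon contact is C2-C9 at 2.18 Å at the transition state. The forecast of 2.25 Å for C2-C9 is 0.07 Å longer than the calculated value and counts as a hit.

On the sulfur side, the same structure has S3-C6 at 2.83 Å. The forecast of 2.45 Å for S3-C6 is 0.38 Å shorter than the calculated value. The finished ring has C2-C9 at 1.52 Å at the product end of the path and S3-C6 at 1.85 Å.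

How far have the bonds come at the saddle point? Bond orders are Wiberg bond orders in the IAO basis and charges are IAO charges, at B3LYP-D3(BJ)/def2-SVP. The new contacts appear as C2-C9 with a bond order of 0.29 at the transition state and S3-C6 with a bond order of 0.23. The forecaster's guess that C2-C9 would lag does not hold: by bond order, that contact is ahead of S3-C6. The old multiple bonds appear as C2-N8 with a bond order of 2.09 and C9-C6 with a bond order of 1.65. The two forming bonds have made 26% of their change in bond order on average, with a synchronicity of 0.90 at the transition state. The blind forecast that the transition state would be early holds: the saddle point is early.

What does the approach cost, and what does it return? The level is M06-2X/def2-TZVP//B3LYP-D3(BJ)/def2-SVP in the gas phase and the energies are given in electronic energy, unless something else is named; a barrier is counted from the separated molecules. Reshaping the two partners has a price, and the electronic distortion energy of partner B at B3LYP-D3(BJ)/def2-SVP in the gas phase, 4.1 kcal/mol, is smaller than that of partner A, 15.3 kcal/mol. Set against this is an electronic interaction energy of -19.2 kcal/mol between the two distorted partners at the transition state at B3LYP-D3(BJ)/def2-SVP in the gas phase. The whole step comes to a reaction energy of -53.1 kcal/mol in electronic energy between the separate, relaxed molecules of the two sides at M06-2X/def2-TZVP//B3LYP-D3(BJ)/def2-SVP in the gas phase.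

How high, then, is the barrier? Keeping the structures of the saddle point and of the minima on both sides as B3LYP-D3(BJ)/def2-SVP gave them, the barrier in electronic energy above the separated molecules in the gas phase is 2.6 kcal/mol at PBE0-D3(BJ)/def2-TZVP, 5.6 kcal/mol at ωB97M-V/def2-TZVP, 4.9 kcal/mol at ωB97X-D/def2-SVP and 6.8 kcal/mol at M06-2X/def2-TZVP. The blind forecast of 12.0 kcal/mol for the barrier in electronic energy above the separated molecules at M06-2X/def2-TZVP//B3LYP-D3(BJ)/def2-SVP in the gas phase lies 5.2 kcal/mol over the calculated value.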